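Drawn for the 4-nitrophenyl member, the step is `C/[CH:8]=[CH:4]/[CH-:6][N+:7]#[C:9]c1ccc([N+](=O)[O-])cc1>>C[C@@H:8]1[CH:4]=[CH:6][N:7]=[C:9]1c1ccc([N+](=O)[O-])cc1`. On C9 sits the group that varies, here the 4-nitrophenyl group, and C9 is triple-bonded to N7. On C8 sits a methyl group, and C8 is double-bonded to C4. Between these two ends lies C6, which bears the formal negative charge and joins C4 to N7, the atom with the formal positive charge.

What has to change in every member? C9-C8 forms, and it is the one new bond. C6-C4 rises to a double bond. C4-C8 drops to a single bond. C9-N7, triple in the reactant as drawn, stands double in the product. The product as drawn holds a five-membered ring.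

What differs from member to member, and where does it sit? The six reactants are the 4-nitrophenyl one `C/[CH:8]=[CH:4]/[CH-:6][N+:7]#[C:9]c1ccc([N+](=O)[O-])cc1`, the trifluoromethyl one `C/[CH:8]=[CH:4]/[CH-:6][N+:7]#[C:9]C(F)(F)F`, the tert-butyl one `C/[CH:8]=[CH:4]/[CH-:6][N+:7]#[C:9]C(C)(C)C`, the 4-fluorophenyl one `C/[CH:8]=[CH:4]/[CH-:6][N+:7]#[C:9]c1ccc(F)cc1`, the 4-methylphenyl one `C/[CH:8]=[CH:4]/[CH-:6][N+:7]#[C:9]c1ccc(C)cc1` and the phenyl one `C/[CH:8]=[CH:4]/[CH-:6][N+:7]#[C:9]c1ccccc1`. The methyl group on C8 and the chain from C8 to C9 are the same in all of them. The one change stands directly on C9, an atom of the new bond.

As drawn, the members fall into two sets. In the 4-nitrophenyl, 4-fluorophenyl, 4-methylphenyl and phenyl members, C9 is bonded to a carbon of a benzene ring. The nitro group, the fluorine atom and the methyl group of those rings sit across the ring from that carbon, and the phenyl group has a hydrogen there. In the trifluoromethyl and tert-butyl members, C9 is bonded to a carbon outside any ring, and that carbon bears three fluorine atoms in the one case and three methyl groups in the other.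

Three things are open now: how high the climb to the new bond is, how far that bond has come at the top, and how the charge sits on its two atoms. A fourth question concerns the energy of the whole step.

How high is the climb in each member? Unless something else is named, an energy here is an electronic energy at ωB97M-V/def2-TZVP on geometries from B3LYP-D3(BJ)/def2-SVP in the gas phase and a barrier is counted from the reactant at its lowest located minimum. In rising order of the barrier in electronic energy above the reactant at its lowest located minimum at ωB97M-V/def2-TZVP//B3LYP-D3(BJ)/def2-SVP in the gas phase: the 4-nitrophenyl member, 8.5 kcal/mol, and the 4-fluorophenyl member, 9.1 kcal/mol, and the 4-methylphenyl member, 9.1 kcal/mol, and the phenyl member, 9.2 kcal/mol, and the tert-butyl member, 9.5 kcal/mol, about the same; the trifluoromethyl member, 11.8 kcal/mol. From one member to another, the calculation arrives at a range of 3.3 kcal/mol between the lowest and the highest value of the barrier in electronic energy above the reactant at its lowest located minimum at ωB97M-V/def2-TZVP//B3LYP-D3(BJ)/def2-SVP in the gas phase in the series.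

What does the top of the climb look like? Bond orders are Wiberg bond orders in the IAO basis and charges are IAO charges, at B3LYP-D3(BJ)/def2-SVP. In this step, the transition state is early in all six members. How far has C9-C8 come at that point? C9-C8 stands at 26% of its change in bond order at the transition state of the 4-nitrophenyl member, and C9-C8 stands at 24% of its change in bond order at the transition state of the trifluoromethyl member. C9-C8 stands at 25% of its change in bond order at the transition state of the tert-butyl member, and C9-C8 stands at 25% of its change in bond order at the transition state of the 4-fluorophenyl member. C9-C8 stands at 25% of its change in bond order at the transition state of the 4-methylphenyl member, and C9-C8 stands at 25% of its change in bond order at the transition state of the phenyl member.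

What charge does C9 carry at that point, with the varied group directly on it? In rising order of the charge on C9 at the transition state: the trifluoromethyl member, -0.05 e; the 4-fluorophenyl member, 0.00 e, and the 4-methylphenyl member, 0.00 e, and the phenyl member, 0.01 e, and the 4-nitrophenyl member, 0.02 e, and the tert-butyl member, 0.02 e, about the same.

And the other atom of the new bond, the one with the methyl group? The optimised structures have a charge of -0.13 e on C8 at the transition state of the 4-nitrophenyl member, a charge of -0.11 e on C8 at the transition state of the trifluoromethyl member and a charge of -0.15 e on C8 at the transition state of the tert-butyl member. Beside these stand a charge of -0.14 e on C8 at the transition state of the 4-fluorophenyl member, a charge of -0.15 e on C8 at the transition state of the 4-methylphenyl member and a charge of -0.14 e on C8 at the transition state of the phenyl member.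

One question remains, and it concerns the two ends of the path: what energy separates the open chain from the closed ring in each member? The ring closure comes out with a reaction energy for the 4-nitrophenyl member of -50.2 kcal/mol in electronic energy between the reactant and the product, each at its lowest located minimum at ωB97M-V/def2-TZVP//B3LYP-D3(BJ)/def2-SVP in the gas phase. Beside it stands a reaction energy for the trifluoromethyl member of -47.2 kcal/mol in electronic energy between the reactant and the product, each at its lowest located minimum at ωB97M-V/def2-TZVP//B3LYP-D3(BJ)/def2-SVP in the gas phase. The tert-butyl group on C9 comes with a reaction energy for the tert-butyl member of -46.6 kcal/mol in electronic energy between the reactant and the product, each at its lowest located minimum at ωB97M-V/def2-TZVP//B3LYP-D3(BJ)/def2-SVP in the gas phase. With a fluorine atom on the benzene ring there is a reaction energy for the 4-fluorophenyl member of -48.2 kcal/mol in electronic energy between the reactant and the product, each at its lowest located minimum at ωB97M-V/def2-TZVP//B3LYP-D3(BJ)/def2-SVP in the gas phase. A methyl group in that place brings a reaction energy for the 4-methylphenyl member of -48.3 kcal/mol in electronic energy between the reactant and the product, each at its lowest located minimum at ωB97M-V/def2-TZVP//B3LYP-D3(BJ)/def2-SVP in the gas phase. The phenyl group on C9 comes with a reaction energy for the phenyl member of -48.5 kcal/mol in electronic energy between the reactant and the product, each at its lowest located minimum at ωB97M-V/def2-TZVP//B3LYP-D3(BJ)/def2-SVP in the gas phase.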